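`[H]/N=[CH:6]/[C:1](=O)/[CH:8]=[CH:9]/C`

The carbonyl carbon C1 carries three groups as drawn: the carbonyl oxygen, the imine carbon C6 and the alkene carbon C8, and the step that starts from this open-chain molecule is written `[H]/N=[CH:6]/[C:1](=O)/[CH:8]=[CH:9]/C>>[H]/N=[CH:6]/[CH:9](C)[CH:8]=[C:1]=O`. Steps of two public data sets, computed anew, with the same pattern of forming, breaking and order-changing bonds between the same elements make up its class. In the reactant `[H]/N=[CH:6]/[C:1](=O)/[CH:8]=[CH:9]/C`, C6 bears one hydrogen and a double bond to a nitrogen, and that nitrogen carries one hydrogen of its own. On the other side of the carbonyl group stands an alkene: C8 bears one hydrogen, and C9 bears one hydrogen and a methyl group. The four carbons C6, C1, C8 and C9 form an unbranched chain with C6 and C9 at its ends, and the reactant has no bond between these two atoms. The step joins the ends of that chain: C6-C9 forms and C1-C6 breaks, which transfers the imine unit from C1 to C9. In the same step, C1-C8 rises to a double bond and C8-C9 drops to a single bond. No hydrogen changes its atom, and the carbon-oxygen and carbon-nitrogen double bonds are drawn in both structures. Neither structure has a formal charge, and the two are isomers. At the saddle point the reacting atoms C1, C6, C9 and C8 form a ring of four atoms. The product `[H]/N=[CH:6]/[CH:9](C)[CH:8]=[C:1]=O` is a ketene: C1 now bears the oxygen and C8 through two double bonds, and C9 is a saturated carbon bearing the imine unit, the methyl group and one hydrogen. Both barriers are electronic energies in the gas phase, counted from the minimum at the reactant end of the path, on geometries from B3LYP-D3(BJ)/def2-SVP. Between M06-2X/def2-TZVP and ωB97M-V/def2-TZVP this step's barrier moves by -0.6 kcal/mol: from 80.3 kcal/mol to 79.7 kcal/mol. The class's own record, 808 steps computed alike: a median move of +0.4 kcal/mol, eight of ten from -1.1 kcal/mol to +2.2 kcal/mol: this step lies inside that span. The class's median move, +0.4 kcal/mol, is small: what counts on a next step of this class computed alike is the allowance: the barrier at M06-2X/def2-TZVP with the median added came within 1.8 kcal/mol of the barrier at ωB97M-V/def2-TZVP in eight of ten or more of these steps. On this step itself 80.3 kcal/mol with the median added gives 80.7 kcal/mol, 1.0 kcal/mol from the 79.7 kcal/mol at ωB97M-V/def2-TZVP: within that allowance; without the median added the miss is 0.6 kcal/mol; this step is one of the 808 steps counted.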